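Notes to self on the keto-cyclobutanone rearrangement, `CC1(C[C:4](C)=[O:8])C[CH2:6][C:1]1=O>>CC12C[C:4](C)([O:8][C:1]1=O)[CH2:6]C2`. The forecaster's first thought on seeing the structures was that all the changes should happen at once around four atoms, C1, C6, C4 and O8.

What the drawings say, before any reasoning. The reactant `C[C:4](=[O:8])CC1(C)C[CH2:6][C:1]1=O` has a four-membered ring ketone whose quaternary carbon carries a methyl group and an acetonyl side chain. O8 is the side-chain ketone oxygen and C4 its carbon. C1 is the ring carbonyl carbon and C6 the ring methylene next to it. On the way to `C[C:4]12[CH2:6]CC(C)(C1)[C:1](=O)[O:8]2`, C1-O8 forms, C4-C6 forms, C6-C1 breaks, and C4-O8 drops to a single bond. The outcome is a bicyclic lactone.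

Now the forecast. The forecaster reasoned that the quaternary carbon would keep the two carbonyl groups close to each other. It reasoned that the main cost should be electronic. A four-centre shift of an alkyl group between two carbonyl carbons was expected to build up charge separation, and the forecaster argued that with no catalyst and no solvent to stabilise it the barrier should be high. For the geometry, the forecaster thought that the attack of O8 on C1 should be some way along at the saddle point, since it judged C1 the most accessible electrophile. It reasoned that the small ring would have to be weakened before C6 could migrate. The contact of O8 with C1 was expected to lie between a van der Waals contact and a full single bond. The bond from C6 to C1 was expected to be stretched but still there. With making and breaking both pictured at about the midpoint, the forecaster concluded that the transition state should be central.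

On to the calculation, geometry to start with. The reacting atoms close a ring of four atoms at the saddle point, which has a single imaginary frequency of 754i cm-1. For the new carbon-oxygen contact the optimised structure has C1-O8 measuring 1.79 Å at the transition state, against C1-O8 measuring 1.36 Å at the product end of the path. The blind forecast of 1.85 Å for C1-O8 at the transition state came out 0.06 Å too long, which counts as a hit. The ring bond that opens starts with C6-C1 measuring 1.53 Å at the reactant end of the path, and the saddle point shows C6-C1 measuring 2.12 Å at the transition state. On this length, the forecast of 2.05 Å for C6-C1 came out 0.07 Å too short, which counts as a hit. The remaining contact shows up as C4-C6 measuring 2.40 Å.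

How far has each bond come? A convention for my own later reading: by bond order is meant the Wiberg bond order in the IAO basis, by charge the IAO charge, at B3LYP-D3(BJ)/def2-SVP. In these terms C6-C1 has covered 62% of the way to its product bond order at the transition state, C1-O8 has covered 40% of the way to its product bond order and C4-C6 has covered 27% of the way to its product bond order. Also worth keeping: the path runs in one stage, and on average the three forming and breaking bonds stand at 43% of their change in bond order at the transition state. Regarding the place of the saddle point along the path, the blind forecast that the transition state would be central holds: this is a central transition state.

Energies come at the end. Convention: the level is M06-2X/def2-TZVP//B3LYP-D3(BJ)/def2-SVP in the gas phase and the energies are given in electronic energy, unless something else is named; a barrier is counted from the minimum at the reactant end of the path. The two ends of the path are linked by a reaction energy in electronic energy between the minima at the two ends of the path at M06-2X/def2-TZVP//B3LYP-D3(BJ)/def2-SVP in the gas phase that comes to -29.9 kcal/mol. The other two levels yield a barrier of 66.1 kcal/mol in electronic energy above the minimum at the reactant end of the path at B3LYP-D3(BJ)/def2-SVP in the gas phase and a barrier of 67.7 kcal/mol in electronic energy above the minimum at the reactant end of the path at ωB97M-V/def2-TZVP//B3LYP-D3(BJ)/def2-SVP in the gas phase. The climb that counts for the comparison is a barrier of 69.4 kcal/mol in electronic energy above the minimum at the reactant end of the path at M06-2X/def2-TZVP//B3LYP-D3(BJ)/def2-SVP in the gas phase. The blind forecast of 38.0 kcal/mol for the barrier in electronic energy above the minimum at the reactant end of the path at M06-2X/def2-TZVP//B3LYP-D3(BJ)/def2-SVP in the gas phase came out 31.4 kcal/mol too low.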